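How high is the barrier of the step `CC(=O)c1c[c:1](=[O:6])[nH:2]cn1.[OH2:5]>>CC(=O)c1c[c:1]([OH:6])[n:2]cn1.[OH2:5]`, and how does the quoted number depend on the kind of energy and on the point from which it is counted?

H2-N2 and O5-H5 break, while H2-O5 and O6-H5 form. C1-O6 drops to a single bond. H2 moves from N2 to O5 and H5 moves from O5 to O6, so O5 ends with two hydrogens, as it began. The reactant has a six-membered ring that carries an acetyl group. The step drawn here, read from left to right, is a tautomerisation by a 1,3-proton shift over one relay molecule.

Three things are open. How high does the saddle point stand above the starting molecules? What becomes of that figure when the bare electronic energy gives way to other kinds of energy? And what becomes of it when the count starts from another point?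

What follows is electronic energy at ωB97M-V/def2-TZVP on geometries from B3LYP-D3(BJ)/ma-def2-SVP (with p functions on hydrogen) in a conductor-like polarizable continuum model of water, with each barrier counted from the separated molecules, wherever nothing else is named; the geometries were optimised in that medium too. For the bare electronic energy, the step has a barrier of 11.2 kcal/mol at ωB97M-V/def2-TZVP//B3LYP-D3(BJ)/ma-def2-SVP (with p functions on hydrogen) in a conductor-like polarizable continuum model of water, in electronic energy, above the separated molecules.

Zero-point energy is the energy of vibration that every molecule retains even in its lowest vibrational state. With this term included, the step has a barrier of 9.8 kcal/mol at ωB97M-V/def2-TZVP//B3LYP-D3(BJ)/ma-def2-SVP (with p functions on hydrogen) in a conductor-like polarizable continuum model of water, in electronic energy with zero-point energy, above the separated molecules. Enthalpy is the next kind, and for it the calculation finds a barrier of 8.4 kcal/mol at ωB97M-V/def2-TZVP//B3LYP-D3(BJ)/ma-def2-SVP (with p functions on hydrogen) in a conductor-like polarizable continuum model of water, in enthalpy, above the separated molecules. The harmonic treatment of free energy brings a barrier of 19.6 kcal/mol at ωB97M-V/def2-TZVP//B3LYP-D3(BJ)/ma-def2-SVP (with p functions on hydrogen) in a conductor-like polarizable continuum model of water, in free energy (harmonic, 1 atm), above the separated molecules. Treating the low modes after Grimme, the step has a barrier of 19.9 kcal/mol at ωB97M-V/def2-TZVP//B3LYP-D3(BJ)/ma-def2-SVP (with p functions on hydrogen) in a conductor-like polarizable continuum model of water, in free energy (low modes after Grimme, 1 atm), above the separated molecules. The standard state is the remaining choice. With the harmonic treatment, the other standard state brings a barrier of 17.7 kcal/mol at ωB97M-V/def2-TZVP//B3LYP-D3(BJ)/ma-def2-SVP (with p functions on hydrogen) in a conductor-like polarizable continuum model of water, in free energy (harmonic, 1 M), above the separated molecules. With the low modes after Grimme, it brings a barrier of 18.0 kcal/mol at ωB97M-V/def2-TZVP//B3LYP-D3(BJ)/ma-def2-SVP (with p functions on hydrogen) in a conductor-like polarizable continuum model of water, in free energy (low modes after Grimme, 1 M), above the separated molecules.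

The starting point of the count is the second choice. The two partners can be taken as separated molecules, or as the complex that they form at the reactant end of the path. From that complex, the same saddle point has a barrier of 16.4 kcal/mol at ωB97M-V/def2-TZVP//B3LYP-D3(BJ)/ma-def2-SVP (with p functions on hydrogen) in a conductor-like polarizable continuum model of water, in electronic energy, above the complex of the two partners. Taken as harmonic free energy, it has a barrier of 14.5 kcal/mol at ωB97M-V/def2-TZVP//B3LYP-D3(BJ)/ma-def2-SVP (with p functions on hydrogen) in a conductor-like polarizable continuum model of water, in free energy (harmonic, 1 atm), above the complex of the two partners. With the low modes after Grimme, it has a barrier of 14.2 kcal/mol at ωB97M-V/def2-TZVP//B3LYP-D3(BJ)/ma-def2-SVP (with p functions on hydrogen) in a conductor-like polarizable continuum model of water, in free energy (low modes after Grimme, 1 atm), above the complex of the two partners.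

Where does the step lead? The step has a 5.1 kcal/mol reaction energy at B3LYP-D3(BJ)/ma-def2-SVP (with p functions on hydrogen) in a conductor-like polarizable continuum model of water, in electronic energy, between the minima at the two ends of the path. The step shows a 3.5 kcal/mol reaction energy at ωB97M-V/def2-TZVP//B3LYP-D3(BJ)/ma-def2-SVP (with p functions on hydrogen) in a conductor-like polarizable continuum model of water, in electronic energy, between the minima at the two ends of the path.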